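Which groups sit on the reacting atoms of `C/[C:5](c1cccc(C(F)(F)F)c1)=[S+:8]\[O-:1].FC(F)(F)[C:2]#[CH:6]>>C[C@@:5]1(c2cccc(C(F)(F)F)c2)[S:8][O:1][CH:6]=[C:2]1C(F)(F)F`? C5 carries a methyl group and a phenyl ring, and that ring bears a trifluoromethyl group meta to C5. C5 is doubly bonded to S8, which has a formal plus charge and a single bond to O1, and O1 has a formal minus charge. Neither S8 nor O1 carries any further group. In the second reactant, C2 carries a trifluoromethyl group, C6 carries a hydrogen, and a triple bond joins the two carbons.

Which atoms become linked? The chain C5, S8, O1 has two ends, and the triple bond has two ends as well. In the drawn product, C5-C2 is a new bond and O1-C6 is a new bond. Two bonds form, and the product is a ring of five atoms, running C5, S8, O1, C6, C2 and back to C5.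

What becomes of the bonds already drawn? C5-S8 drops to a single bond. The triple bond C2-C6 becomes the double bond of the ring. The formal charges on S8 and O1 are gone from the product as drawn.

What does each atom hold at the end? C5 has four neighbours: the methyl carbon, the phenyl ring, S8 and C2. C2 keeps its trifluoromethyl group and has C5 and C6 as its ring neighbours. C6 keeps its hydrogen and has C2 and O1 as its ring neighbours. O1 has two neighbours, S8 and C6. Every atom of both reactants is present in the product, which is drawn as one stereoisomer at C5.

How high is the pass between these structures, and how does it respond to its surroundings?

No structure was relaxed in a solvent: each number there rests on single points at the gas-phase geometries and is set against the gas phase; energies are electronic, at B3LYP-D3(BJ)/def2-SVP, the barrier counted from the complex of the two partners; 0.5 kcal/mol or less counts as about the same. At the saddle point the reacting atoms C5, S8, O1, C6 and C2 form a ring of five atoms. This step has, in the calculation, a barrier of 16.5 kcal/mol in the gas phase. Acetonitrile raises the barrier by 0.8 kcal/mol in the conductor-like model and raises it by 0.4 kcal/mol in SMD: the second counts as about the same as in the gas phase. Toluene raises the barrier by 0.4 kcal/mol in the conductor-like model and raises it by 0.2 kcal/mol in SMD: both count as about the same as in the gas phase. Acetonitrile and toluene leave the barrier about where the other does, 0.4 kcal/mol apart, both in the conductor-like model.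

The charges are IAO charges. The labelled atoms are C5, S8 and O1 of the chain and C2 and C6 of the triple bond: at them C5-C2 and O1-C6 form, C5-S8 drops to a single bond and C2-C6 becomes a double bond. At the transition state the labelled atoms bear 0.39 e less charge, signs aside, than at the reactant end of the path. Take 100 steps computed alike whose labelled atoms bear over 0.10 e less charge, signs aside, at the transition state: acetonitrile in the conductor-like model lowers the barrier in 31 of them, leaves it about the same in 36 and raises it in 33; this step is among the 33 with the higher barrier; in SMD acetonitrile leaves this step's barrier about the same. A basis as small as def2-SVP describes oxidised sulfur poorly. On the same geometries the more reliable ωB97M-V/def2-TZVP gives this step a gas-phase barrier of 23.9 kcal/mol.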